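Notes to self on the fragmentation of `C=CC(O)N(C)N=C` into `C=NN=C` and `C/C=C\O`. What the forecaster could see: the two sets of structures, the bonds that change, and what was being asked. What it could not see: any energy, any length, any bond order from the calculation.

The drawing first, with labels: `C=N[N:5]([CH3:8])[CH:2](O)[CH:1]=[CH2:6]>>C=N[N:5]=[CH2:8].O/[CH:2]=[CH:1]\[CH3:6]`. H8 sits on the methyl carbon C8, which hangs on N5. N5 is bonded to C2, the carbon that carries the hydroxyl group, and C2 is bonded to the vinyl group made of C1 and C6. Going round, the atoms H8, C8, N5, C2, C1 and C6 make the ring of six reacting atoms. C6-H8 forms. H8-C8 breaks and C2-N5 breaks. C8-N5 rises to a double bond, C2-C1 rises to a double bond, and C6-C1 drops to a single bond.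

Now the forecast. The forecaster pictured a cyclic shift of six electrons in one step, with nothing ionic or radical in it. It reasoned that the hydroxyl group would end up next to the new double bond and would conjugate with it. It also reasoned that the imine already attached to N5 would make the departing fragment a conjugated one. Both effects, the forecaster argued, should help the products and pull the transition state down. Against that, the forecaster reasoned that a carbon-nitrogen single bond has to go and a strong methyl bond to hydrogen has to be stretched, so the barrier should stay high. For the geometry, the forecaster expected the hydrogen to be shared almost equally between its two carbons. It expected the forming bond to be a touch longer than the breaking one, since the cleavage at nitrogen should trail and C6 should still look like an alkene carbon. On position, the forecaster expected a central transition state.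

On to the calculation, geometry before energy. The optimised saddle point is a true one, with a single imaginary frequency of 233i cm-1. For the new bond to hydrogen it has C6-H8 at 1.17 Å at the transition state, to be set beside C6-H8 at 1.10 Å at the product end of the path. The blind forecast of 1.40 Å for C6-H8 at the transition state came out 0.23 Å too long. The old bond to hydrogen starts with H8-C8 at 1.11 Å at the reactant end of the path and the saddle point shows H8-C8 at 1.89 Å at the transition state. On that distance, the forecast of 1.35 Å for H8-C8 came out 0.54 Å too short. The third bond goes from C2-N5 at 1.45 Å at the reactant end of the path to C2-N5 at 1.62 Å at the transition state.

How far has each bond come? A convention to fix here: bond orders are Wiberg bond orders in the IAO basis and charges are IAO charges, at B3LYP-D3(BJ)/def2-SVP. By that measure C6-H8 has covered 84% of the way to its product bond order at the transition state, and H8-C8 has covered 83% of the way to its product bond order. For the bond to nitrogen, C2-N5 has covered 28% of the way to its product bond order. Worth keeping in the notes as well: along the path H8-C8 changes before C2-N5, and the three forming and breaking bonds have made 65% of their change in bond order on average at the transition state. Where the saddle point lies on the path: the blind forecast that the transition state would be central does not hold: the saddle point is late.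

Last the energies, and their convention: the level is ωB97M-V/def2-TZVP//B3LYP-D3(BJ)/def2-SVP in the gas phase and the energies are given in electronic energy, unless something else is named; a barrier is counted from the minimum at the reactant end of the path. The fragmentation comes with a 12.8 kcal/mol reaction energy in electronic energy between the minima at the two ends of the path at ωB97M-V/def2-TZVP//B3LYP-D3(BJ)/def2-SVP in the gas phase. Across the functionals, with the saddle point and the minima on both sides kept as optimised at B3LYP-D3(BJ)/def2-SVP, the barrier in electronic energy above the minimum at the reactant end of the path in the gas phase comes to 47.9 kcal/mol at B3LYP-D3(BJ)/def2-SVP, 53.1 kcal/mol at M06-2X/def2-TZVP and 54.8 kcal/mol at ωB97M-V/def2-TZVP. The blind forecast of 42.0 kcal/mol for the barrier in electronic energy above the minimum at the reactant end of the path at ωB97M-V/def2-TZVP//B3LYP-D3(BJ)/def2-SVP in the gas phase came out 12.8 kcal/mol too low.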